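`C[C@@:1]1(c2ccncc2)[CH:6]=[CH:5][O:8]1>>C/[C:1](c1ccncc1)=[CH:6]/[CH:5]=[O:8]`

`C[C@@:1]1(C(F)F)[CH:6]=[CH:5][O:8]1>>C/[C:1](C(F)F)=[CH:6]/[CH:5]=[O:8]`

Taken from left to right as drawn, the one reaction is a four-electron ring opening of a 2H-oxete and so is the other.

Both the 4-pyridyl member and the difluoromethyl member start from a four-membered ring of three carbons and one oxygen, and both end as an open chain with an aldehyde at one end. On the left-hand side, O8 is bonded to C1 and to C5, C5 is double-bonded to C6, and C6 is bonded to C1. On the right-hand side, the chain runs C1, C6, C5, O8, with a carbon-carbon double bond at one end and the aldehyde at the other. The O8-C1 bond breaks. C6-C1 rises to a double bond, O8-C5 rises to a double bond, and C5-C6 drops to a single bond. The one group that differs sits on C1. In the 4-pyridyl member it is a pyridine ring, joined through the carbon across the ring from its nitrogen. In the difluoromethyl member it is a carbon bearing two fluorines and one hydrogen. On each side of each reaction this group is bonded directly to C1, an atom whose bonds change: a ring carbon bonded to O8 on the left, a double-bonded chain carbon on the right.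

The four reaction energies are electronic energies, computed at B3LYP-D3(BJ)/def2-SVP; the structures of reactants and products were optimised once, in the gas phase, and both media use them; lower means more negative or less positive, and a lower member is named only where the two differ by more than 1.0 kcal/mol; right-hand side less left-hand side, taken between the reactant and the product, each at its lowest located minimum: that is either member's reaction energy.

In the gas phase the reaction energy of the 4-pyridyl member is -27.7 kcal/mol and that of the difluoromethyl member -24.9 kcal/mol; the difference comes to 2.8 kcal/mol, and the lower value belongs to the 4-pyridyl member.

In a conductor-like polarizable continuum model of acetonitrile the 4-pyridyl member shows a reaction energy of -29.7 kcal/mol, the difluoromethyl member one of -25.6 kcal/mol, so that the 4-pyridyl member lies 4.1 kcal/mol lower.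

On paper, the difluoromethyl member's reaction forwards and the 4-pyridyl member's backwards add up to an exchange, whose energy is the difluoromethyl member's reaction energy less the 4-pyridyl member's.

As the medium changes, the 4-pyridyl member's reaction energy shifts by -2.0 kcal/mol, the difluoromethyl member's by -0.7 kcal/mol: the difference goes from +2.8 kcal/mol to +4.1 kcal/mol, a change of 1.3 kcal/mol.

Within the class (368 counted pairs from 264 reactions), one reaction energy shifts by 1.0 kcal/mol and a pair's difference by 0.6 kcal/mol (median sizes); in eight pairs out of ten the difference changes by 1.1 kcal/mol at most; ranking is possible in the gas phase for 303 pairs: in the conductor-like model of acetonitrile the ranking comes out the same in 289, opposite in none, too close to call in 14; this pair was itself counted.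

On a further pair from this class, take the difference as it stands in the gas phase and use that value in the conductor-like model of acetonitrile: eight pairs out of ten stay within 1.1 kcal/mol; the ranking is kept in 289 of 303 ranked pairs; single reaction energies are shifted more, but less than twice as much: 1.0 kcal/mol against 0.6 kcal/mol in the median; the accuracy of the continuum model is not what these counts test.

In this pair the difference changes by 1.3 kcal/mol, outside the rule's 1.1 kcal/mol; in the gas phase as in the conductor-like model of acetonitrile, the lower reaction energy belongs to the 4-pyridyl member.

How often such an estimate holds was counted on some computed cases of the class; for further cases it may hold less often.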